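How far along its path does the saddle point of this step lie, and where does that stand among steps of its kind?

Let us stand at the reactant end of the path, where no bond has started to change, and read the reaction as drawn: `N#Cc1cccc([C@@H:8]2[CH:3]=[CH:4][O:7]2)c1>>N#Cc1cccc(/[CH:8]=[CH:3]\[CH:4]=[O:7])c1`.

The step drawn here, read from left to right, is a four-electron ring opening of a 2H-oxete.

The reactant is a four-membered ring of three carbons and one oxygen. Walk round it: O7 is singly bonded to C8 and to C4, C4 is doubly bonded to C3, and C3 is singly bonded to C8, which closes the ring. C8 is the one saturated carbon of the ring. It is a stereocentre as drawn, and it bears one hydrogen and a benzene ring. That benzene ring carries a cyano group meta to C8. C3 and C4 each bear one hydrogen, and O7 bears no substituent. So among the four reacting atoms, C8 alone carries a group other than hydrogen, and the cyano group stands on the benzene ring, on none of the reacting atoms.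

Now look at the right-hand side. The product is an open chain: the benzene ring on C8, then C3, C4 and O7 in a row, ending in an aldehyde. The double bond between C8 and C3 is drawn cis, with the benzene ring and C4 on the same side, and C8 is no longer a stereocentre.

Compare the two sides atom by atom. O7-C8 breaks, and this is the one bond lost; it is the bond that opens the ring. No bond forms between atoms that were apart in the reactant. The other three changes are changes of order along the chain that remains. O7-C4 rises to a double bond, which makes C4 the aldehyde carbon and O7 its carbonyl oxygen. C3-C8 rises to a double bond. C4-C3 drops to a single bond. Every hydrogen stays on the carbon that bore it, and the benzene ring and its cyano group take part in none of these changes.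

Counted from the minimum at the reactant end of the path, the energies are electronic, at B3LYP-D3(BJ)/def2-SVP in the gas phase; how far a bond has come is measured by the share made of its change in Wiberg bond order from end to end of the path. This step's barrier is 24.9 kcal/mol and its reaction energy -30.1 kcal/mol. The saddle point in numbers: O7-C8 2.06 Å (bond order 0.45). The breaking bond has come 55% of its way at the saddle point; the 209 steps of its class computed alike show a median of 48%, eight of ten between 45% and 57%: this step lies inside that span. Up to a reaction energy of -27.6 kcal/mol, their median, these steps make up the more downhill half, with saddle points at a median of 48%; the other half at 50%: 2 points apart, the more downhill half the less far along, but step by step the tie is weak (a correlation of +0.23 between reaction energy and progress; under +0.50): in this class the two halves do not part clearly; this step is of the more downhill half. Beside two other classes computed alike, from the most downhill on, each with its median reaction energy and the median of how far the bonds have come at its saddle points: 158 steps of the kind a 1,3-dipolar cycloaddition of an azimine to an alkyne: -51.5 kcal/mol, 30%; this step's own class, 209 steps: -27.6 kcal/mol, 48%; 49 steps of the kind a loss of carbon monoxide from a pyrrole-2,3-dione to an imidoylketene: +39.7 kcal/mol, 75%. On a next step of this step's class allow for 9 points to either side of the class's median: eight of ten or more of its steps lie within that. On the same geometries the more reliable ωB97M-V/def2-TZVP gives this step a barrier of 30.0 kcal/mol and a reaction energy of -22.0 kcal/mol. At ωB97M-V/def2-TZVP the median reaction energy for this step's class would be about -24 kcal/mol in place of -27.6 kcal/mol. At ωB97M-V/def2-TZVP the median reaction energy for the loss of carbon monoxide from a pyrrole-2,3-dione to an imidoylketene would be about +31 kcal/mol in place of +39.7 kcal/mol.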